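The 4-acetylphenyl member: `CC(=O)c1ccc([N:3]2[CH2:6][CH2:4][C:2]2=O)cc1>>CC(=O)c1ccc([N:3]=[C:2]=O)cc1.[CH2:6]=[CH2:4]`. The (trimethylsilyl)methyl member: `C[Si](C)(C)C[N:3]1[CH2:6][CH2:4][C:2]1=O>>C[Si](C)(C)C[N:3]=[C:2]=O.[CH2:6]=[CH2:4]`. Each of the two reactions drawn here, read from left to right, is a [2+2] cycloreversion of a beta-lactam to an alkene and an isocyanate.

Common to the 4-acetylphenyl member and the (trimethylsilyl)methyl member is the core of the reactant, a four-membered ring of one nitrogen and three carbons, one of these carbons bearing a carbonyl oxygen. Read round the ring, the nitrogen N3 is bonded to the methylene carbon C6, C6 to the methylene carbon C4, C4 to the carbonyl carbon C2, and C2 back to N3. In both reactions two bonds break, C4-C2 and C6-N3, and the ring opens into two molecules. C4-C6 rises to a double bond, and this pair of carbons departs as ethene, the same product in both members. N3-C2 rises to a double bond, and C2 keeps its oxygen, which gives the isocyanate.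

The one group that differs is the substituent on N3, so it stands directly on a reacting atom. In the 4-acetylphenyl member, N3 is bonded to a carbon of a benzene ring, with the acetyl group para to that carbon. In the (trimethylsilyl)methyl member, N3 is bonded to a methylene carbon that carries a silicon atom with three methyl groups. Each group passes unchanged into its isocyanate.

The zero of both barriers is the reactant at its lowest located minimum; the geometries come from the gas phase for both media; at 1.0 kcal/mol or less a gap counts as too close to call; all barriers here are electronic energies from one level, B3LYP-D3(BJ)/def2-SVP. In the gas phase the calculation gives 58.5 kcal/mol for the 4-acetylphenyl member and 60.9 kcal/mol for the (trimethylsilyl)methyl member: the two lie 2.4 kcal/mol apart, and the 4-acetylphenyl member has the lower barrier. In a conductor-like polarizable continuum model of toluene, the 4-acetylphenyl member has a barrier of 58.6 kcal/mol and the (trimethylsilyl)methyl member one of 61.1 kcal/mol; between the two lies a gap of 2.5 kcal/mol, the 4-acetylphenyl member being the lower. The 4-acetylphenyl member's barrier moves by +0.1 kcal/mol from the gas phase to the conductor-like model of toluene, the (trimethylsilyl)methyl member's by +0.2 kcal/mol; the gap between the two, counted as the (trimethylsilyl)methyl member's barrier less the 4-acetylphenyl member's, changes from +2.4 kcal/mol to +2.5 kcal/mol, by 0.1 kcal/mol. With 41 pairs of 32 reactions of this class counted, the same change of medium moves a barrier by 0.4 kcal/mol in the median and a pair's gap by 0.5 kcal/mol, sizes without sign; eight of ten gaps move by 0.7 kcal/mol or less; of the 12 pairs with a called gap in the gas phase the order is the same in the conductor-like model of toluene for 12, the other way round for none and too close to call for none; this pair is among those counted. Should a further pair of this class come up, the gap in the conductor-like model of toluene is usually found within 0.7 kcal/mol of the gap in the gas phase; a barrier by itself moves by 0.4 kcal/mol in the median, no further than a gap (0.5 kcal/mol); how true the continuum model is lies outside these numbers. Here the gap moves by 0.1 kcal/mol, which is within the allowance of 0.7 kcal/mol; the pair's order holds: the 4-acetylphenyl member has the lower barrier in the gas phase and in the conductor-like model of toluene.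

How often such an estimate holds was counted on some computed cases of the class; for further cases it may hold less often.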